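Which bonds have to be made and broken in `[CH:2]#[N+:4][S-:8].CO[C:5]#[CH:1]>>CO[c:5]1[s:8][n:4][cH:2][cH:1]1`, and what is its barrier?

Two bonds have to be made, C2-C1 and S8-C5, and none has to be broken. The step drawn here, read from left to right, is a 1,3-dipolar cycloaddition of a nitrile sulfide to an alkyne. In the nitrile sulfide, C2 carries one hydrogen and a triple bond to N4, which bears the formal positive charge; N4 is joined to S8, which bears the formal negative charge. The partner is methoxyacetylene: C1 carries one hydrogen, and C5 carries the oxygen of the methoxy group. The new ring has five atoms, S8, N4, C2, C1 and C5, and the product is an isothiazole with the methoxy group on C5, bonded to S8. C2-N4 and C1-C5, triple bonds in the reactants, are ring bonds in the product, and both formal charges are gone.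

Every barrier is taken from the separated molecules; all barriers rest on electronic energies from B3LYP-D3(BJ)/def2-SVP; every structure stays as optimised in the gas phase; a solvent model changes the energy alone. This step has a barrier of 7.7 kcal/mol in the gas phase and one of 8.8 kcal/mol in a conductor-like polarizable continuum model of toluene; the shift with the change of medium is +1.1 kcal/mol. Among the steps counted for the class, 413 in all, the shifts centre on a median of +1.3 kcal/mol, with eight of ten inside +1.0 kcal/mol to +2.0 kcal/mol; this step belongs to those counted and lies within that span. As for a further step of this class, to get the barrier in the conductor-like model of toluene, add 1.3 kcal/mol to the one in the gas phase; the margin on that is 0.7 kcal/mol, the span's greatest distance from the median; the margin speaks of the shift alone and leaves open whether the continuum model is right; the margin of this class is larger than half of its median shift (0.7 kcal/mol against 1.3 kcal/mol): in eight of ten counted steps the barrier shifts the same way, by +1.0 kcal/mol at one end and +2.0 kcal/mol at the other. This step's barrier by the rule is 7.7 kcal/mol plus 1.3 kcal/mol, which is 9.0 kcal/mol; the calculation in the conductor-like model of toluene gives 8.8 kcal/mol, and that leaves 0.2 kcal/mol, inside the margin; had nothing been added, 1.1 kcal/mol would lie between the two.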